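The ring in which the bonds change exists at the saddle point alone: six reacting atoms in a chair, and the way to find them is to walk along the drawn reaction, `C[C@@:4](C(F)F)([CH2:8][CH:6]=[CH2:7])[CH:2]=[CH2:9]>>C/[C:4](C(F)F)=[CH:2]/[CH2:9][CH2:7][CH:6]=[CH2:8]`. The step drawn here, read from left to right, is a Cope rearrangement.

Start on the left. The reactant is an open-chain diene built around one quaternary carbon, C4. Four different groups sit on it: a methyl group, a difluoromethyl group, a vinyl group made up of C2 and C9, and an allyl group made up of C8, C6 and C7 and joined to C4 through C8. C4 is a stereocentre, and the drawing gives it one defined configuration. Now read the chain from one end to the other: C9, C2, C4, C8, C6, C7. There is a double bond at each end of this run, C2-C9 at one end and C7-C6 at the other, and the single bond C8-C4 lies in the middle. These are the six reacting atoms. C9 and C7 are the two methylene ends, and they are unbonded in the reactant.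

Of these six atoms, C4 alone carries groups other than hydrogen. The two fluorine atoms sit on the carbon next to C4, outside the six, and the methyl carbon is outside them too. C2, C9, C6, C7 and C8 bear hydrogen and nothing else.

In the step, C7-C9 forms and joins the two methylene ends. C8-C4 breaks. C6-C8 rises to a double bond, and so does C4-C2. C7-C6 drops to a single bond, and so does C2-C9. One bond forms and one breaks, and no atom enters or leaves, so the product is an isomer of the reactant.

The product is again an open-chain diene. C4 now has three neighbours, the methyl carbon, the difluoromethyl carbon and C2, and it is a carbon of a double bond. Both of its groups stay on it. C9 and C7 are now two neighbouring methylene groups that link the two double bonds, and C8 is the new methylene end.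

At B3LYP-D3(BJ)/def2-SVP in the gas phase: electronic energies, counted from the minimum at the reactant end of the path; a bond's progress is the share made of its change in Wiberg bond order between the path's two ends. The step has a barrier of 30.4 kcal/mol and a reaction energy of -2.5 kcal/mol. The saddle point has C7-C9 at 2.12 Å (bond order 0.44) and C8-C4 at 2.11 Å (bond order 0.45). The 509 steps of its class, computed alike, have a median of 49% for how far the two forming and breaking bonds have come at the saddle point, and eight of ten lie between 47% and 53%; here it is 49% on the mean: this step lies inside that span. These steps split at their median reaction energy, -2.0 kcal/mol: the half with the lower reaction energies has its saddle points at a median of 48%, the other half at 50%: in this class the bonds have come less far at the saddle points of the steps with the lower reaction energies; this step is of the half with the lower reaction energies. Three classes computed alike, in the order of their median reaction energies, each with that median and with the median of how far the bonds have come at its saddle points: 405 steps of the kind a 1,3-dipolar cycloaddition of a sulfine (a thiocarbonyl oxide) to an alkyne: -57.5 kcal/mol, 30%; 90 steps of the kind a [3,3]-sigmatropic rearrangement of an allylic imidate to an amide (the Overman type): -19.1 kcal/mol, 45%; this step's own class, 509 steps: -2.0 kcal/mol, 49%. At the more reliable ωB97M-V/def2-TZVP the median reaction energy for the 1,3-dipolar cycloaddition of a sulfine to an alkyne would be about -50 kcal/mol in place of -57.5 kcal/mol.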